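`C[CH:4]=[C:8]=O.C[C:7](F)=[C:9]=O`

Notes on a pair of ketenes. One ketene carries a methyl group and a hydrogen on its terminal carbon C4, and next door stands C8, the central carbon of the cumulated unit, bonded to the oxygen. The other carries a methyl group and a fluorine on its terminal carbon C7, and next door stands C9, again the central carbon with its oxygen. Both molecules have one skeleton; the difference between them is the fluorine in the place of a hydrogen.

The reaction as drawn: `C[CH:4]=[C:8]=O.C[C:7](F)=[C:9]=O>>C[C@@H:4]1[C:8](=O)[C@:7](C)(F)[C:9]1=O`.

Reading across the arrow, every atom on the left reappears on the right and nothing is lost. The product is a four-membered ring of carbon atoms bearing two ketone groups. Going round it: C4, C8, C7, C9, and back to C4. C8 and C9 are the ketone carbons, and each keeps its oxygen. C4 and C7 stand between them, C4 with its methyl group and hydrogen, C7 with its methyl group and fluorine. The drawing of the product specifies the configuration at C4 and at C7.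

What has to happen to get there? Each terminal carbon has to bond to the central carbon of the other molecule. C4-C9 forms and C8-C7 forms. C4-C8 drops to a single bond and C7-C9 drops to a single bond. Two bonds form and none breaks. The carbon-oxygen double bonds are drawn double on both sides of the arrow, the fluorine stays on C7, and the hydrogen stays on C4. Counting neighbours, C4 and C7 each go from three to four, and C8 and C9 each go from two to three. The two ketone carbons end up across the ring from each other, and so do the two carbons bearing the methyl groups.

No structure was relaxed in a solvent: each number there rests on single points at the gas-phase geometries and is set against the gas phase; energies are electronic, at B3LYP-D3(BJ)/def2-SVP, the barrier counted from the complex of the two partners; 0.5 kcal/mol or less counts as about the same. The calculation gives a barrier of 7.7 kcal/mol in the gas phase for this step. Acetonitrile lowers the barrier by 5.9 kcal/mol in the conductor-like model and lowers it by 5.8 kcal/mol in SMD. Toluene lowers the barrier by 3.2 kcal/mol in the conductor-like model and lowers it by 3.0 kcal/mol in SMD. Acetonitrile leaves the barrier 2.7 kcal/mol below where toluene leaves it, both in the conductor-like model. Charges are IAO charges. The labelled atoms are the two carbons of each ketene as drawn, C4 and C8 in the one and C7 and C9 in the other; C4-C9 forms, C8-C7 forms, C4-C8 drops to a single bond and C7-C9 drops to a single bond. Signs aside, the labelled atoms bear 0.18 e less charge at the transition state than at the reactant end of the path. Take 100 steps computed alike whose labelled atoms bear over 0.10 e less charge, signs aside, at the transition state: acetonitrile in the conductor-like model lowers the barrier in 31 of them, leaves it about the same in 36 and raises it in 33; this step is among the 31 with the lower barrier; in SMD acetonitrile lowers this step's barrier.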